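The bonds that have to be made in `[CH:2]#[N+:4][NH-:8].FC(F)(F)c1ccc([C:3]#[CH:6])cc1>>FC(F)(F)c1ccc(-[c:3]2[cH:2][n:4][nH:8][cH:6]2)cc1` are C2-C3 and N8-C6; no bond breaks outright, and C2-N4 and C3-C6 each give up bond order. The step drawn here, read from left to right, is a 1,3-dipolar cycloaddition of a nitrile imine to an alkyne.

The nitrile imine here, `[CH:2]#[N+:4][NH-:8]`, is a chain of three atoms: C2, N4 and N8. C2 carries one hydrogen and is joined to N4 by a triple bond. N4 carries the formal positive charge and no hydrogen. N8 is joined to N4 by a single bond, and it carries the formal negative charge and one hydrogen. Neither end of this chain bears a carbon substituent.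

The alkyne, `FC(F)(F)c1ccc([C:3]#[CH:6])cc1`, has its triple bond between C3 and C6. C3 carries a benzene ring, and that ring has a trifluoromethyl group para to the alkyne. C6 is the open end of the alkyne and carries one hydrogen.

The two ends of the chain meet the two ends of the triple bond in one particular way. C2, the carbon end of the chain, joins C3, the alkyne carbon that bears the aryl group. N8, the nitrogen end, joins C6, the alkyne carbon that bears hydrogen. At the saddle point the reacting atoms C2, N4, N8, C6 and C3 form a ring of five atoms.

The product, `FC(F)(F)c1ccc(-[c:3]2[cH:2][n:4][nH:8][cH:6]2)cc1`, has a new five-membered ring with its two nitrogens side by side, closed by C2-C3 and N8-C6. C3 bears the aryl group, C2, C6 and N8 each bear one hydrogen, N4 bears none, and the drawn formal charges are gone.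

In this class two molecules meet at the saddle point; level, geometries and harmonic frequencies: B3LYP-D3(BJ)/def2-SVP, gas phase; both barriers count from the separated molecules. Added here is the change in zero-point energy, the energy that a molecule's vibrations keep even at absolute zero. A correction of +1.0 kcal/mol leads from 6.5 kcal/mol in electronic energy to 7.5 kcal/mol with zero-point energy. Four in five of 108 counted reactions of the class show a correction from +0.5 kcal/mol to +1.1 kcal/mol, median +0.8 kcal/mol. For a further reaction of the class: its electronic barrier plus 0.8 kcal/mol, margin 0.3 kcal/mol: enough in at least four of five counted reactions. This reaction's own sum, 7.3 kcal/mol, misses the computed 7.5 kcal/mol by 0.2 kcal/mol: inside the margin.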